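Look at the labels in `COC(=O)[N:7]=[N+:1]=[N-:6].C[C:2]#[C:4]C(F)(F)F>>COC(=O)[n:7]1[n:1][n:6][c:4](C(F)(F)F)[c:2]1C`: the bonds you have to make are N7-C2 and N6-C4, and the drawing asks you to break none. What does each end bring? N7 is bonded to N1, N1 to N6, and N6 is the terminal nitrogen of that chain. N7 also carries the carbonyl carbon of the methoxycarbonyl group. C2 and C4 are the two carbons of the triple bond: C2 carries the methyl group, C4 the trifluoromethyl group. So N7 ends up on the carbon with the methyl group, N6 on the carbon with the trifluoromethyl group, and the atoms N7, N1, N6, C4 and C2 make a five-membered ring.

The step drawn here, read from left to right, is a 1,3-dipolar cycloaddition of an azide to an alkyne.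

Where do the numbers come from? The saddle point and the minima on both sides were optimised at B3LYP-D3(BJ)/def2-SVP, and those structures stay in place for everything below. Every other level you meet today is a single point on those geometries. That leaves you with open questions. How high is the barrier at the geometry's own level? What does each other level give on those structures, and how far does it stand from that first value?

Fix the ground rules now: unless something else is named, barriers are counted from the separated molecules and given in electronic energy, in the gas phase, at B3LYP-D3(BJ)/def2-SVP.

Start at home, where the calculation gives a 13.5 kcal/mol barrier in electronic energy above the separated molecules at B3LYP-D3(BJ)/def2-SVP in the gas phase. From one end of the step to the other, you get a reaction energy of -68.6 kcal/mol in electronic energy between the separate, relaxed molecules of the two sides at B3LYP-D3(BJ)/def2-SVP in the gas phase.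

Now keep the functional and swap the basis set: what comes out at B3LYP-D3(BJ)/6-31G(d)? On those geometries you arrive at a 12.2 kcal/mol barrier in electronic energy above the separated molecules at B3LYP-D3(BJ)/6-31G(d)//B3LYP-D3(BJ)/def2-SVP in the gas phase. For the step from end to end, you find a reaction energy of -70.0 kcal/mol in electronic energy between the separate, relaxed molecules of the two sides at B3LYP-D3(BJ)/6-31G(d)//B3LYP-D3(BJ)/def2-SVP in the gas phase. In electronic energy in the gas phase, the change from B3LYP-D3(BJ)/def2-SVP to B3LYP-D3(BJ)/6-31G(d)//B3LYP-D3(BJ)/def2-SVP lowers the barrier, counted from the separated molecules, by 1.3 kcal/mol.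

Next, go back to the home basis set with another functional, PBE0-D3(BJ)/def2-SVP. Here the calculation arrives at a 13.8 kcal/mol barrier in electronic energy above the separated molecules at PBE0-D3(BJ)/def2-SVP//B3LYP-D3(BJ)/def2-SVP in the gas phase. The two ends of the step stand at a reaction energy of -77.1 kcal/mol in electronic energy between the separate, relaxed molecules of the two sides at PBE0-D3(BJ)/def2-SVP//B3LYP-D3(BJ)/def2-SVP in the gas phase. In electronic energy in the gas phase, the change from B3LYP-D3(BJ)/def2-SVP to PBE0-D3(BJ)/def2-SVP//B3LYP-D3(BJ)/def2-SVP moves the barrier, counted from the separated molecules, by 0.3 kcal/mol: the two values count as about the same.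

What about a third functional, with the basis set you met a moment ago? That is M06-2X/6-31G(d), and on the same geometries you meet a 17.5 kcal/mol barrier in electronic energy above the separated molecules at M06-2X/6-31G(d)//B3LYP-D3(BJ)/def2-SVP in the gas phase. Across the step you read a reaction energy of -73.8 kcal/mol in electronic energy between the separate, relaxed molecules of the two sides at M06-2X/6-31G(d)//B3LYP-D3(BJ)/def2-SVP in the gas phase. In electronic energy in the gas phase, the change from B3LYP-D3(BJ)/def2-SVP to M06-2X/6-31G(d)//B3LYP-D3(BJ)/def2-SVP raises the barrier, counted from the separated molecules, by 4.0 kcal/mol.

One level remains, ωB97M-V/def2-TZVP, with a functional and a basis set of its own. You now have a 19.8 kcal/mol barrier in electronic energy above the separated molecules at ωB97M-V/def2-TZVP//B3LYP-D3(BJ)/def2-SVP in the gas phase. Over the whole step it comes to a reaction energy of -67.8 kcal/mol in electronic energy between the separate, relaxed molecules of the two sides at ωB97M-V/def2-TZVP//B3LYP-D3(BJ)/def2-SVP in the gas phase. In electronic energy in the gas phase, the change from B3LYP-D3(BJ)/def2-SVP to ωB97M-V/def2-TZVP//B3LYP-D3(BJ)/def2-SVP raises the barrier, counted from the separated molecules, by 6.3 kcal/mol.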